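What does it take for a carboxyl carbon to let go of one atom and bind to another that sits only two atoms along the chain? Look at the reactant, `C/[C:5](=[N:9]\O)[CH2:8][C:4](=O)O`. The carboxylic acid carbon C4 hangs on the methylene carbon C8. C8 is bonded to C5, and C5 carries a methyl group and a double bond to N9, which bears a hydroxyl group. Now look at the product, `C[C:5]([N:9](O)[C:4](=O)O)=[CH2:8]`. There C4 sits on N9, and C8 has become a terminal methylene group.

Which bonds differ between the two pictures? You can read four off the drawings. C4-N9 forms. C8-C4 breaks. C8-C5 rises to a double bond. C5-N9 drops to a single bond. The reacting atoms C4, C8, C5 and N9 form a ring of four atoms at the transition state, with the carboxyl carbon held between its old partner and its new one.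

How long are the two bonds to C4 there? The calculation gives C4-N9 at 1.51 Å and C8-C4 at 2.02 Å at the transition state. To put that in terms of bonding you need a convention: by bond order is meant the Wiberg bond order in the IAO basis, by charge the IAO charge, at B3LYP-D3(BJ)/def2-SVP on the data set's geometries. How far has each bond come? On the new bond, C4-N9 has made 69% of its change in bond order at the transition state, and on the old one, C8-C4 has made 56% of its change in bond order. And the two bonds of the three-atom frame? The calculation finds C8-C5 with a bond order of 1.22 and C5-N9 with a bond order of 1.51. What does C8 carry while its bond to C4 is stretched? The calculation puts a charge of -0.44 e on C8, next to a charge of 0.53 e on C4. Which side does the saddle point look like, then? By the bond orders, the saddle point is late.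

Now you can ask about energies, and here a word on conventions comes in: the level is B3LYP-D3/TZVP in the gas phase and the energies are given in electronic energy, unless something else is named; a barrier is counted from the reactant as the data set optimised it on its own. The energies are the RGD1 data set's own, at B3LYP-D3/TZVP; the set assigned the saddle point to this reaction with a trained classifier and reports no path followed from it at a DFT level; bond orders and charges are ours, at B3LYP-D3(BJ)/def2-SVP on the data set's geometries. How high is the climb for this four-membered arrangement? The calculation gives a 61.7 kcal/mol barrier in electronic energy at B3LYP-D3/TZVP in the gas phase (above the reactant as the data set optimised it on its own). How do the two sides compare? The calculation gives a reaction energy of 13.4 kcal/mol in electronic energy at B3LYP-D3/TZVP in the gas phase (between the molecules of the two sides, each as the data set optimised it on its own). And the way back, with C4 returned to C8? For that the calculation gives a reverse barrier of 48.3 kcal/mol in electronic energy at B3LYP-D3/TZVP in the gas phase (above the product as the data set optimised it on its own).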